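Start with the bonds: in `CCC(=O)c1cc(C)[c:8]([N:1]=[N+:2]=[N-:3])[n:5]c1>>CCC(=O)c1cc(C)[c:8]2[n:5](c1)[n:3][n:2][n:1]2`, N5-N3 has to be made, and no bond is drawn as broken. N5 is the ring nitrogen next to C8, and N3 is the end nitrogen of the azide group that C8 carries. The computed order of C8-N1 goes up from one end of the path to the other, and that of N2-N3 goes down. The product has a five-membered ring fused to the six-membered one. The step drawn here, read from left to right, is an azide-tetrazole ring closure.

What has to be known before anyone quotes a barrier for this step? Which kind of energy is meant, and from which point is the count made? How high is the saddle point on each of those terms?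

Begin with the plain convention: the setting, unless another is named: electronic energy, ωB97M-V/def2-TZVP//B3LYP-D3(BJ)/def2-SVP, the gas phase, with a barrier measured from the reactant at its lowest located minimum. On it, the saddle point stands at a 19.7 kcal/mol barrier in electronic energy above the reactant at its lowest located minimum at ωB97M-V/def2-TZVP//B3LYP-D3(BJ)/def2-SVP in the gas phase. A sceptic asks next what the vibrations do to that figure. With them comes a 19.1 kcal/mol barrier in electronic energy with zero-point energy above the reactant at its lowest located minimum at ωB97M-V/def2-TZVP//B3LYP-D3(BJ)/def2-SVP in the gas phase. Seen as a shift, going from electronic energy to electronic energy with zero-point energy at B3LYP-D3(BJ)/def2-SVP in the gas phase moves the barrier, counted from the reactant at its lowest located minimum, by 0.6 kcal/mol: the two values count as about the same.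

The enthalpy of activation is the heat content of the saddle point minus that of the reactant, with vibrational and thermal terms counted in both. This step has an 18.5 kcal/mol barrier in enthalpy above the reactant at its lowest located minimum at ωB97M-V/def2-TZVP//B3LYP-D3(BJ)/def2-SVP in the gas phase. As a shift, going from electronic energy to enthalpy at B3LYP-D3(BJ)/def2-SVP in the gas phase lowers the barrier, counted from the reactant at its lowest located minimum, by 1.2 kcal/mol.

What does a free energy say? The calculation places the saddle point at a 20.0 kcal/mol barrier in free energy (harmonic, 1 atm) above the reactant at its lowest located minimum at ωB97M-V/def2-TZVP//B3LYP-D3(BJ)/def2-SVP in the gas phase. As a shift, going from electronic energy to free energy (harmonic, 1 atm) at B3LYP-D3(BJ)/def2-SVP in the gas phase moves the barrier, counted from the reactant at its lowest located minimum, by 0.3 kcal/mol: the two values count as about the same.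

Does the treatment of the low modes matter? That treatment yields a 19.8 kcal/mol barrier in free energy (low modes after Grimme, 1 atm) above the reactant at its lowest located minimum at ωB97M-V/def2-TZVP//B3LYP-D3(BJ)/def2-SVP in the gas phase.

And the standard state? The harmonic route gives a 20.0 kcal/mol barrier in free energy (harmonic, 1 M) above the reactant at its lowest located minimum at ωB97M-V/def2-TZVP//B3LYP-D3(BJ)/def2-SVP in the gas phase. The route with treated low modes gives a 19.8 kcal/mol barrier in free energy (low modes after Grimme, 1 M) above the reactant at its lowest located minimum at ωB97M-V/def2-TZVP//B3LYP-D3(BJ)/def2-SVP in the gas phase.

One question remains about the zero of the count. The minimum at the reactant end of the path is a starting point of its own, and from it the step has a 19.7 kcal/mol barrier in electronic energy above the minimum at the reactant end of the path at ωB97M-V/def2-TZVP//B3LYP-D3(BJ)/def2-SVP in the gas phase.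

Where does the step lead? The path has a reaction energy of 1.2 kcal/mol in electronic energy between the minima at the two ends of the path at B3LYP-D3(BJ)/def2-SVP in the gas phase. The step has a reaction energy of -4.7 kcal/mol in electronic energy between the minima at the two ends of the path at ωB97M-V/def2-TZVP//B3LYP-D3(BJ)/def2-SVP in the gas phase.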